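We put the whole structure on the board first. `c1cncc(n1)OCC(=O)N/[N:6]=[c:7]1/[n:8](-[c:10]2[c:13](cc(c[cH:3]2)Cl)[N+:9](=[O:2])[O-])[c:4]([cH:1]s1)-[c:11]1[cH:5]cc(Br)cc1` We begin at the pyrazine ring and walk through the ether oxygen and a methylene to the amide carbonyl, then across the amide nitrogen to N6. N6 is doubly bonded to C7 of a five-membered ring, where sulfur links C7 to C1, C1 leads to C4, and N8 closes the ring back to C7. C4 holds a bromophenyl ring through C4-C11, and N8 holds a benzene ring with chlorine and nitro substituents through N8-C10, the moving part. The motion is a rotation around the bond that joins two aromatic rings, through the plane. Around N8-C10, C13 bears a nitro group, C3 bears a hydrogen, C4 bears an aryl ring and C7 bears a nitrogen substituent. Going through the plane brings C4 past C3 and C7 past C13. A neural network potential named OrbMol v2 provided both energies and geometries. Before we read any result, we retell the forecast made from the drawing alone.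

The forecaster began at N8, which it saw wedged between burdened neighbours: C7 with the imine nitrogen N6, whose amide chain lies towards sulfur and leaves only a lone pair facing the aryl ring, and C4 with the bromophenyl ring. It reasoned that weak conjugation across N8-C10 could not compete with the ortho clashes, and it stood the aryl ring almost square to the five-membered ring, tilted a little to let a nitro oxygen sit over the electron-poor region around C7 or H3 lean towards the bromophenyl face. In the passage through the plane, it took the nitro group against N6 as the worst contact, both steric and electrostatic. It pictured the nitro group escaping by twisting almost perpendicular to its ring, with its oxygens then flanking N6, while the bromophenyl ring twisted further and bent away, leaving H3 to meet its ipso carbon and pi face. It judged that widening angles at N8 and C10, out-of-plane bending and the splayed outer angles of the five-membered ring would relieve part of the strain. These relaxations led it to a barrier it called moderate yet substantial.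

The potential stands in for ωB97M-V with def2-TZVPD. We take the energies first. Barriers start from the starting minimum, as gas-phase electronic energy. Climbing from the start, we reach a saddle point 21.3 kcal/mol above the start. The path was traced from one starting conformer. On the barrier the forecaster named 20.0 kcal/mol, which is 1.3 kcal/mol too low. The step ends 1.5 kcal/mol above its start, and we count a return barrier of 19.8 kcal/mol.

How far do the ring planes travel? The angle between the two ring planes goes from about 60° in the form it leaves to 11° at the saddle point and to about 60° in the form it reaches. On the twist at the start the forecaster said 72°, which is about 12° too wide. At the transition state the torsion angle C4-N8-C10-C13 comes to 179°, and N8-C10 is 1.42 Å at all three points. Now we mark the contacts on the board. On the edge where C4 faces C3, the closest contact at the saddle point is C11···H3 at 2.26 Å. On the edge where C7 faces C13, the closest contact at the saddle point is N6···N9 at 2.54 Å. What else moves along with the main bond? C4-C11 turns as well on the way. A turn about C13-N9 comes with the motion. We finish by drawing the boundary of this run. A second flat form, C4 beside C13, was left out.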